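In `CC(C)C[C:5](=[O:9])[CH:6]=[C:4]=[O:1].[CH2:3]=[O:7]>>CC(C)C[C:5]1=[CH:6][C:4](=[O:1])[O:7][CH2:3][O:9]1` two bonds form, O9-C3 and C4-O7, and each of them joins `CC(C)C[C:5](=[O:9])[CH:6]=[C:4]=[O:1]` to `[CH2:3]=[O:7]`. No bond is broken outright in the drawing: C3-O7 drops to a single bond, O9-C5 drops to a single bond, C6-C4 drops to a single bond, and C5-C6 rises to a double bond. The product `CC(C)C[C:5]1=[CH:6][C:4](=[O:1])[O:7][CH2:3][O:9]1` holds a six-membered ring with two oxygen atoms in it. The second reaction runs with `[O:7]=[CH:3]C(F)(F)F` in place of `[CH2:3]=[O:7]` and leads to `CC(C)C[C:5]1=[CH:6][C:4](=[O:1])[O:7][C@H:3](C(F)(F)F)[O:9]1`, while `CC(C)C[C:5](=[O:9])[CH:6]=[C:4]=[O:1]` stays the same. The one change is the group on C3: hydrogen in one member, trifluoromethyl in the other. C3 gains the new bond O9-C3, and the group stands directly on that atom; O7, its neighbour, gains the other new bond, C4-O7. What does this change do to the barrier? Does the new bond at C3 differ between the members at the transition state, and does the new bond at O7? Where does each reaction end?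

Throughout, barriers are counted from the separated molecules; unless something else is named they are given in electronic energy, in the gas phase, at ωB97M-V/def2-TZVP//B3LYP-D3(BJ)/def2-SVP. As computed, from the hydrogen member to the trifluoromethyl member the barrier in electronic energy above the separated molecules at ωB97M-V/def2-TZVP//B3LYP-D3(BJ)/def2-SVP in the gas phase goes down by 2.3 kcal/mol, from 2.2 kcal/mol to -0.1 kcal/mol. For comparison, the barrier in electronic energy above the separated molecules at B3LYP-D3(BJ)/def2-SVP in the gas phase for the trifluoromethyl member, -6.5 kcal/mol, is lower than that for the hydrogen member, -2.8 kcal/mol.

The transition states come next, and for them by bond order is meant the Wiberg bond order in the IAO basis, by charge the IAO charge, at B3LYP-D3(BJ)/def2-SVP. The transition state is early in both members. The group stands on C3. The bond to ask about next is O9-C3. In the optimised structures, O9-C3 at the transition state of the trifluoromethyl member, 2.00 Å, is shorter than that bond at the transition state of the hydrogen member, 2.16 Å. The other new bond closes at O7, the neighbour of C3. What happens at C4-O7? The two members are about the same in the C4-O7 distance and the charge on O9, all at the transition state. Each member can also be read on its own, with its two new bonds side by side. O9-C3 at the transition state of the hydrogen member, 2.16 Å, and C4-O7, 2.17 Å, are about the same, and O9-C3 and C4-O7 are about equally far along at the transition state of the hydrogen member. C4-O7 at the transition state of the trifluoromethyl member, 2.18 Å, is longer than O9-C3, 2.00 Å. The atoms of C3-O7 carry charges that can be set beside each other as well. The charge on C3 at the transition state of the hydrogen member, 0.17 e, is more negative than that at the transition state of the trifluoromethyl member, 0.24 e, and the charge on O7 at the transition state of the hydrogen member, -0.41 e, is more positive than that at the transition state of the trifluoromethyl member, -0.44 e. The other end of C4-O7 is C4, which carries 0.49 e on C4 at the transition state of the hydrogen member beside 0.51 e on C4 at the transition state of the trifluoromethyl member.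

Both members end in the ring drawn above. In the calculation, the reaction energy in electronic energy between the separate, relaxed molecules of the two sides at ωB97M-V/def2-TZVP//B3LYP-D3(BJ)/def2-SVP in the gas phase for the trifluoromethyl member, -33.3 kcal/mol, is higher than that for the hydrogen member, -36.1 kcal/mol. Does the barrier go along with the O9-C3 distance at the transition state? In this pair the lower barrier in electronic energy above the separated molecules at ωB97M-V/def2-TZVP//B3LYP-D3(BJ)/def2-SVP in the gas phase goes with the shorter O9-C3 distance at the transition state.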